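A: `O=[CH:10][c:5]1[n:1]cn[o:6]1` and `O=C[c:2]1[nH]cn[cH:7]1` are the two starting molecules, the first reaction's and the second reaction's. Each is a five-membered ring with a formyl group on a ring carbon.
B: Name the ring atoms around C5.
A: In the first reaction's ring, C5 is bonded to N1 on one side and to O6 on the other, and it carries the formyl carbon C10. The remaining ring members are a carbon with one hydrogen and a second nitrogen, which is joined to O6. The ring is an oxadiazole with an oxygen-nitrogen bond in it.
B: Now the neighbours of C2.
A: The second reaction's ring is an imidazole. C2 bears the formyl group and stands between C7 and the ring nitrogen that carries a hydrogen. C7 holds H7 and is joined on its other side to the bare nitrogen; a carbon with one hydrogen links the two nitrogens.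
B: Show where C10 ends up.
A: `O=[CH:10][c:5]1[n:1]cn[o:6]1>>O=[CH:10][O:6]N=C[N+:1]#[C-:5]` is the whole change. C10-C5 breaks and C10-O6 forms: the formyl group moves from carbon to the neighbouring oxygen. C5-O6 breaks too, and the ring opens. The product is a chain: a formate ester on O6, then the nitrogen, a carbon-nitrogen double bond, the carbon with its hydrogen, N1, and C5 at the end. C5 is held by N1 alone, drawn with a triple bond, a minus on C5 and a plus on N1, which is an isocyanide group.
B: Say how C10, C5 and O6 are arranged at the saddle point.
A: Those three form a ring of three atoms, and N1, whose bond to C5 also changes, stands outside it.
B: Now H7.
A: `O=C[c:2]1[nH]cn[cH:7]1>>O=C[C@H:2]1NC=[N+]=[C-:7]1` leaves the five-membered ring intact. C7-H7 breaks and C2-H7 forms: the hydrogen steps from one ring carbon to its neighbour. C2 ends with four single bonds, to the former H7, to the formyl carbon, to the nitrogen with its hydrogen and to C7. C7 ends bare of hydrogen, drawn with a minus and a double bond to the neighbouring nitrogen, which bears a plus and a second double bond to the next carbon. C2, C7 and H7 are the reacting atoms, and they form a ring of three atoms at the saddle point.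
B: Compare the formyl groups.
A: In the first reaction the formyl group is what migrates; in the second reaction it stays on its carbon. Both products are drawn with a carbon bearing a minus next to a nitrogen bearing a plus. Both shifts run between neighbouring atoms. The first reaction ends as an open chain, the second reaction as a ring, and the ring atoms differ: two nitrogens and an oxygen in the one, two nitrogens in the other.
B: Sort the two by whether a hydrogen atom moves.
A: Read off the bonds just named, one or more of the bonds that form or break in the second reaction end at a hydrogen atom, in the first reaction none does; both start from one molecule and end as one. Each barrier is counted from the minimum at the reactant end of the path; all stand at ωB97M-V/def2-TZVP on geometries from B3LYP-D3(BJ)/def2-SVP in the gas phase. Temperature 298.15 K; zero-point and thermal terms from a frequency calculation at B3LYP-D3(BJ)/def2-SVP.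
B: Take the formyl group's move to oxygen, then the hydrogen atom's move to carbon.
A: From electronic energy to free energy, the first reaction's barrier in kcal/mol reads 78.5 (electronic energy), 75.7 (zero-point energy added), 75.9 (enthalpy), 75.7 (free energy, harmonic, 1 atm), 75.7 (free energy, low modes after Grimme, 1 M). The second reaction's barrier in kcal/mol: electronic energy 82.9; with zero-point energy 78.9; enthalpy 79.0; free energy (harmonic, 1 atm) 78.9; free energy (low modes after Grimme, 1 M) 78.9.
B: The chain keeps its formyl group, and the imidazole ring keeps its hydrogen atom.
A: A move of the standard state from 1 atm to 1 M changes neither free-energy barrier: one species goes in and one saddle point comes out in each reaction. What is left of the last step once the standard state is set aside, 0.0 in the first reaction and 0.0 kcal/mol in the second, is the low modes' treatment after Grimme.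
B: Place the shift of the formyl group among its kin.
A: For the migration of the formyl group, -2.8 kcal/mol is the first reaction's zero-point step; the 665 reactions from one molecule with no hydrogen among the atoms whose bonds form or break, whose changing bonds close a ring of three, have a median of -1.8, with the first tenth at -2.6 and the last at -1.0 kcal/mol: it lies below the first. With the hydrogen going from one ring carbon to the next, the second reaction's zero-point step, -4.0 kcal/mol, lies between the first and the last tenth of the 830 reactions from one molecule, where a hydrogen goes from carbon to carbon: median -3.7, first and last tenth -5.2 and -2.7 kcal/mol.
B: Put the hydrogen atom's shift and the formyl group's shift side by side.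
A: Side by side, zero-point energy shifts the second reaction's barrier by -4.0 and the first reaction's by -2.8 kcal/mol; 1.2 kcal/mol lies between the two steps, and the lower one is the second reaction's.
B: Count the bonds to hydrogen in each drawing.
A: The oxadiazole aldehyde has two, one on the formyl carbon and one on the ring carbon; the imidazole aldehyde has four, on the formyl carbon, on two ring carbons and on one nitrogen. In the calculation, the first reaction has two modes above 2,500 cm-1 in the reactant and two at the saddle point; the second has four and three; in both the first count equals the number of bonds to hydrogen atoms. C7-H7 is the one bond to hydrogen that breaks, and the modes above 2,500 cm-1 move the first reaction's barrier by +0.2 and the second's by -4.6 kcal/mol: the second reaction's part is the lower by 4.8 kcal/mol; all other modes together move the first's by -3.0 and the second's by +0.6 kcal/mol. With a formyl shift on one side and a hydrogen shift on the other, as in 79 of 100 pairs of this kind, the reaction with a hydrogen among the atoms whose bonds form or break has the lower zero-point step. The modes above 2,500 cm-1 are the stretches of the bonds to hydrogen; in the second reaction the one such bond that breaks has no stretch of that kind at the saddle point: it has become the motion over the barrier, which carries no zero-point energy: so the second reaction's barrier with zero-point energy falls.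
B: Back to the two formyl-bearing rings.
A: For the ring opening and the hydrogen shift, the second reaction's barrier is the higher in both: by 4.4 kcal/mol in electronic energy and by 3.2 kcal/mol in free energy (low modes after Grimme, 1 M), a gap narrower by 1.2 kcal/mol.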